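What does this open chain become when it closes, and which atoms take part?

Start with the groups at the reacting atoms in `C[C:7]#[N+:3][N-:6]/[C:9](C)=[N:1]/C(F)(F)F>>C[c:7]1[n:3][n:6][c:9](C)[n:1]1C(F)(F)F`. A methyl group sits on C7, a second methyl group sits on C9, and a trifluoromethyl group sits on N1. As drawn, from left to right, this step is a ring closure of an N-imidoyl nitrile imine to a 4H-1,2,4-triazole.

The reactant is an open chain with two formal charges, plus on N3 and minus on N6. Its backbone runs from C7 through N3, N6 and C9 to N1, and the two ends of that backbone, C7 and N1, share no bond. The product is a neutral five-membered ring of two carbons and three nitrogens, with the atoms in the same sequence and N1 joined back to C7. The one new bond is C7-N1, and no bond between two of these atoms is gone. With the ring written in localised double bonds, C7-N3 is a triple bond in the reactant and a double bond in the product. N6-C9 rises to a double bond. C9-N1 drops to a single bond. N1 ends up bonded to three carbons: C7, C9 and the carbon of the trifluoromethyl group.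

Reaction energies are differences between the reactant and the product, each at its lowest located minimum; electronic energies in the gas phase are used throughout; only the level of the energy changes: the geometries are those of B3LYP-D3(BJ)/def2-SVP. The reaction energy of this step is -44.6 kcal/mol at M06-2X/def2-TZVP, -48.0 kcal/mol at ωB97M-V/def2-TZVP: the reaction energy shifts by -3.4 kcal/mol. Within the class, over 33 counted steps, the shift has its median at -3.8 kcal/mol; -4.3 kcal/mol to -3.4 kcal/mol holds eight of ten; this step, one of those counted, lies at the upper end of that span. With a further step of this class in hand, the reaction energy at ωB97M-V/def2-TZVP is estimated as the one at M06-2X/def2-TZVP less 3.8 kcal/mol, usually to within 0.5 kcal/mol, as far as that span reaches from the median; that margin is on the change of level alone. For this step the rule yields -44.6 kcal/mol less 3.8 kcal/mol, that is -48.4 kcal/mol; the value computed at ωB97M-V/def2-TZVP is -48.0 kcal/mol, a gap of 0.4 kcal/mol, inside the margin.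

How often such an estimate holds was counted on some computed cases of the class; for further cases it may hold less often.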